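I have a six-membered ring that gives off sulfur dioxide: how far along its path does the saddle point of this step lie, and how does that stand among steps of its kind?

Let us begin with what the drawing bears at the reacting atoms, and here is the whole step: `CC(=O)c1ccc([C@H:6]2[CH:8]=[CH:9][CH2:4][S@@:5](=O)[O:7]2)cc1>>CC(=O)c1ccc(/[CH:6]=[CH:8]/[CH:9]=[CH2:4])cc1.O=[S:5]=[O:7]`. C6 is a ring carbon with one hydrogen, and it carries a benzene ring with an acetyl group para to C6. Its two ring neighbours are O7 and C8. C8 and C9 are the two carbons of the ring's carbon-carbon double bond, and each bears one hydrogen and no further group. C4 is a methylene carbon that stands between C9 and S5. S5 is bonded to C4 and O7, and it carries one further oxygen, drawn doubly bonded. Read round the ring of the reactant, `CC(=O)c1ccc([C@H:6]2[CH:8]=[CH:9][CH2:4][S@@:5](=O)[O:7]2)cc1`, the atoms run C6, C8, C9, C4, S5, O7, six in all. C6 and S5 are both drawn as stereocentres.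

The step drawn here, read from left to right, is a retro-hetero-Diels-Alder loss of sulfur dioxide from a sultine to a diene.

Now follow the bonds from left to right. Two bonds break: C4-S5 and C6-O7. These are the two links that hold the sulfur and oxygen unit in the ring, so the ring opens and two molecules leave the step. On the carbon side, C4-C9 rises to a double bond. C6-C8 rises to a double bond as well. C8-C9 drops to a single bond. The four carbons C6, C8, C9 and C4 now make up the open chain of `[CH2:4]=[CH:9]/[CH:8]=[CH:6]/c1ccc(C(C)=O)cc1`, with C4 as its methylene end and C6 still bearing the benzene ring and its acetyl group. The C6-C8 double bond is drawn trans. On the sulfur side, O7-S5 rises to a double bond. S5 keeps its other oxygen, and the two oxygens on sulfur make up `O=S=O`. At the saddle point the reacting atoms form a ring of six atoms, and the shape is endo.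

A bond's progress is the share made of its change in Wiberg bond order from end to end of the path; the energies, electronic, in the gas phase, at B3LYP-D3(BJ)/def2-SVP, count from the minimum at the reactant end of the path. The barrier comes to 16.6 kcal/mol, the reaction energy to +4.3 kcal/mol. The saddle point in numbers: C4-S5 2.18 Å (bond order 0.48) and C6-O7 1.96 Å (bond order 0.40).

At the saddle point the two breaking bonds have come 51% of their way on the mean; its class, 63 steps computed alike, has a median of 56%, with eight of ten from 52% to 57%: this step lies at the lower edge of that span, within a point of its end. Of these steps the half with a reaction energy of +7.4 kcal/mol or under has its saddle points at a median of 54%, the other half at 56%: in this class the bonds have come less far at the saddle points of the less uphill steps; this step is of the less uphill half. Beside two other classes computed alike, from the most downhill on, each with its median reaction energy and the median of how far the bonds have come at its saddle points: 133 steps of the kind a reduction of a carbonyl group by a borane (hydride from boron to carbon): -41.1 kcal/mol, 31%; 468 steps of the kind a 1,3-dipolar cycloaddition of an azide to an alkene: -20.4 kcal/mol, 35%; this step's own class, 63 steps: +7.4 kcal/mol, 56%. Within 4 points of the median of this step's class: there lie eight of ten or more of its steps, and so much a next step of the class has to allow for; less far the less uphill that next step is.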